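`CO[C:2]1=[CH:9]C[CH:7]=[CH:8]1.O=C/[CH:4]=[CH:5]/Cl`

Note to self, starting from the bonds. C9-C4 forms and C7-C5 forms; these are the only two new bonds, and nothing breaks outright. The partners are the diene `COC1=CCC=C1` and the alkene `O=C/C=C/Cl`, with labels `CO[C:2]1=[CH:9]C[CH:7]=[CH:8]1` and `O=C/[CH:4]=[CH:5]/Cl`. In the diene, C9 and C7 are the two outer carbons, C2 and C8 the inner ones, and C2 bears the methoxy group. In the alkene, C4 bears the aldehyde group and C5 the chlorine.

Bookkeeping for the rest of the drawn bonds. C9-C2 drops to a single bond. C8-C7 drops to a single bond. C4-C5 drops to a single bond. C2-C8 rises to a double bond. The product is the bicycle `CO[C:2]1=[CH:8][C@H:7]2C[C@@H:9]1[C@H:4](C=O)[C@H:5]2Cl`, methoxy still on C2, aldehyde on C4 next to C9, chlorine on C5 next to C7.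

At the saddle point the reacting atoms C9, C2, C8, C7, C5 and C4 form a ring of six atoms; the approach is exo and the aldehyde carbonyl group is s-cis to the reacting C4-C5 double bond. Saddle point and minima on both sides were optimised at B3LYP-D3(BJ)/def2-SVP, and every other level below is a single point on those same geometries.

Questions I want answered when I come back to this page. How high is the barrier at the level of the geometries? What does each other level give for the same saddle point, and by how much does each differ from the starting value? What reaction energy goes with each?

Convention before any energy: what follows is electronic energy at B3LYP-D3(BJ)/def2-SVP in the gas phase wherever nothing else is named, with each barrier counted from the separated molecules. For the climb, the calculation finds a barrier of 8.7 kcal/mol in electronic energy above the separated molecules at B3LYP-D3(BJ)/def2-SVP in the gas phase. The product side comes with a reaction energy in electronic energy between the separate, relaxed molecules of the two sides at B3LYP-D3(BJ)/def2-SVP in the gas phase that comes to -29.3 kcal/mol.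

Now the other levels, name by name. One family with two basis sets opens the list. On those geometries comes a barrier of 11.1 kcal/mol in electronic energy above the separated molecules at M06-2X/6-31G(d)//B3LYP-D3(BJ)/def2-SVP in the gas phase. As for the shift, set against B3LYP-D3(BJ)/def2-SVP, M06-2X/6-31G(d)//B3LYP-D3(BJ)/def2-SVP raises the barrier, counted from the separated molecules, by 2.4 kcal/mol, both in electronic energy in the gas phase. Next comes a barrier of 15.6 kcal/mol in electronic energy above the separated molecules at M06-2X/def2-TZVP//B3LYP-D3(BJ)/def2-SVP in the gas phase, and set against B3LYP-D3(BJ)/def2-SVP, M06-2X/def2-TZVP//B3LYP-D3(BJ)/def2-SVP raises the barrier, counted from the separated molecules, by 6.9 kcal/mol, both in electronic energy in the gas phase. The reaction energies of this pair are a reaction energy in electronic energy between the separate, relaxed molecules of the two sides at M06-2X/6-31G(d)//B3LYP-D3(BJ)/def2-SVP in the gas phase that comes to -35.8 kcal/mol and a reaction energy in electronic energy between the separate, relaxed molecules of the two sides at M06-2X/def2-TZVP//B3LYP-D3(BJ)/def2-SVP in the gas phase that comes to -28.5 kcal/mol.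

Then the second family, again two basis sets. I have a barrier of 13.0 kcal/mol in electronic energy above the separated molecules at ωB97X-D/def2-SVP//B3LYP-D3(BJ)/def2-SVP in the gas phase. Here set against B3LYP-D3(BJ)/def2-SVP, ωB97X-D/def2-SVP//B3LYP-D3(BJ)/def2-SVP raises the barrier, counted from the separated molecules, by 4.3 kcal/mol, both in electronic energy in the gas phase. Its partner has a barrier of 15.1 kcal/mol in electronic energy above the separated molecules at ωB97X-D/6-311+G(d,p)//B3LYP-D3(BJ)/def2-SVP in the gas phase, and set against B3LYP-D3(BJ)/def2-SVP, ωB97X-D/6-311+G(d,p)//B3LYP-D3(BJ)/def2-SVP raises the barrier, counted from the separated molecules, by 6.4 kcal/mol, both in electronic energy in the gas phase.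

One level remains, with a barrier of 15.6 kcal/mol in electronic energy above the separated molecules at ωB97M-V/def2-TZVP//B3LYP-D3(BJ)/def2-SVP in the gas phase. Set against B3LYP-D3(BJ)/def2-SVP, ωB97M-V/def2-TZVP//B3LYP-D3(BJ)/def2-SVP raises the barrier, counted from the separated molecules, by 6.9 kcal/mol, both in electronic energy in the gas phase. Its product side stands at a reaction energy in electronic energy between the separate, relaxed molecules of the two sides at ωB97M-V/def2-TZVP//B3LYP-D3(BJ)/def2-SVP in the gas phase that comes to -32.1 kcal/mol.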